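As drawn, the two open-chain reactants `C[C:3](=[C:9]=O)/[CH:5]=[CH:1]/N` and `N/[CH:1]=[CH:5]/[C:3](N)=[C:9]=O` share one skeleton. C9 is the central carbon of a ketene unit and is double-bonded to C3. C3 is joined to C5, C5 is double-bonded to C1, and C1 carries an amino group in both members. Ring closure gives `C[C:3]1=[CH:5][CH:1](N)[C:9]1=O` and `N[C:3]1=[CH:5][CH:1](N)[C:9]1=O`, each with a four-membered ring. C1-C9 forms, C3-C9 drops to a single bond, C3-C5 rises to a double bond, and C5-C1 drops to a single bond. The one group that varies, methyl or amino, sits on C3. C3 itself takes no part in the new bond, and it is the direct neighbour of C9.

From the structures the forecaster reasoned that C1 would act as the attacking end and C9 as the accepting end. It reasoned that a methyl group on C3 should leave the accepting character of C9 about as it would be in a plain alkyl ketene. An amino group on C3 was expected to feed electron density toward C9 and its oxygen, which should weaken C9 as an acceptor and, the forecaster mistakenly held, should stabilise the open form; in fact an amino group in that position is known to destabilise a ketene relative to an alkyl group. The forecaster thought that this supposed stabilisation would be lost on the way to the ring. It therefore expected the methyl member to have the lower barrier.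

On conventions, what follows is electronic energy at ωB97M-V/def2-TZVP on geometries from B3LYP-D3(BJ)/def2-SVP in the gas phase wherever nothing else is named, with each barrier counted from the minimum at the reactant end of the path. As to which member comes out below the other, the blind forecast that the methyl member would have the lower barrier does not hold: the barrier in electronic energy above the minimum at the reactant end of the path at ωB97M-V/def2-TZVP//B3LYP-D3(BJ)/def2-SVP in the gas phase for the methyl member, 25.1 kcal/mol, is higher than that for the amino member, 20.6 kcal/mol. For the size of the difference, the blind forecast of 4.0 kcal/mol for the gap by which the methyl member would lie below the other, both barriers taken in electronic energy above the minimum at the reactant end of the path at ωB97M-V/def2-TZVP//B3LYP-D3(BJ)/def2-SVP in the gas phase, came out 8.5 kcal/mol too large. In the calculation, the barrier in electronic energy above the minimum at the reactant end of the path at ωB97M-V/def2-TZVP//B3LYP-D3(BJ)/def2-SVP in the gas phase of the amino member lies 4.5 kcal/mol below that of the methyl member.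

The two transition states can now be set side by side, each with its four reacting atoms in a ring. For what follows, the bond orders are of Wiberg's kind, in the IAO basis and the charges are IAO charges, at B3LYP-D3(BJ)/def2-SVP. The bond to ask about is the forming one: C1-C9 stands at 43% of its change in bond order at the transition state of the methyl member, and the transition state of the methyl member is central. With the other group on C3, C1-C9 stands at 38% of its change in bond order at the transition state of the amino member, and the transition state of the amino member is early. At the attacking carbon the optimised saddle points show a charge of -0.09 e on C1 at the transition state of the methyl member and a charge of -0.07 e on C1 at the transition state of the amino member. As for where the step ends, the reaction energy in electronic energy between the minima at the two ends of the path at ωB97M-V/def2-TZVP//B3LYP-D3(BJ)/def2-SVP in the gas phase for the amino member, -8.6 kcal/mol, is lower than that for the methyl member, -0.5 kcal/mol. The neighbour of the varied position remains: the charge on C9 at the transition state of the amino member, 0.26 e, is more negative than that at the transition state of the methyl member, 0.32 e. Which charge on C9 goes with which barrier?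

In this pair the lower barrier in electronic energy above the minimum at the reactant end of the path at ωB97M-V/def2-TZVP//B3LYP-D3(BJ)/def2-SVP in the gas phase goes with the less positive charge on C9 at the transition state.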